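The forecaster could see the two drawn sides of the step, the list of bonds that change, and the method to be used; it could see no energy, no length and no bond order. The reaction is `O[CH2:1][NH:5][NH2:6].[O:9]=[CH2:3]>>O[CH2:1][NH:6][NH:5][O:9][CH3:3]`. The reactants are the hydrazine `O[CH2:1][NH:5][NH2:6]` and the carbonyl partner `[O:9]=[CH2:3]`, and the product side is one molecule, `O[CH2:1][NH:6][NH:5][O:9][CH3:3]`. In the reactant C1 is bonded to N5, and H6 is bonded to N6. In the product C1 is bonded to N6, N5 is bonded to O9, and the former H6 is bonded to C3. Three bonds form: C3-H6, C1-N6 and N5-O9. Two bonds break: N6-H6 and C1-N5. The double bond C3-O9 drops to a single bond. The reacting atoms C1, N5, N6, H6, C3 and O9 make up a ring of six atoms at the saddle point.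

The forecaster reasoned that one transition state would have to carry many bond changes at once. It reasoned that moving the carbon from one nitrogen to its neighbour would need a bridged arrangement of three centres. The forecaster thought this bridge should be poorly stabilised, since it judged neither nitrogen electron-deficient enough to pull the carbon over. The forecaster argued that joining a nitrogen lone pair to a carbonyl oxygen would go against the usual polarity of the carbonyl group. It thought the hydroxyl group might lend the bridging carbon some lone-pair help, but it expected nothing to ease the cost of giving up the nitrogen-hydrogen bond for a weak nitrogen-oxygen bond. From these reasons a very high barrier was expected.

For the geometry the forecaster pictured the carbon bridging the two nitrogens roughly symmetrically, so that the new carbon-nitrogen contact should be long but clearly engaged. The nitrogen-hydrogen bond was expected to be stretched yet still present, since the forecaster assumed that the receiving carbon would still be largely a carbonyl carbon. With all partial bonds expected near their midpoints, the forecaster concluded that the transition state should be central.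

The geometry of the saddle point comes before any energy. The calculation gives C3-H6 at 1.13 Å and C1-N6 at 2.14 Å and N5-O9 at 1.81 Å and N6-H6 at 1.92 Å and C1-N5 at 1.94 Å at the transition state. Lengths alone leave open how much bonding each contact carries, and for that a definition is needed: charges are IAO charges and bond orders are Wiberg bond orders in the IAO basis, at B3LYP-D3(BJ)/def2-SVP on the data set's geometries. For the transferred hydrogen the calculation gives a bond order of 0.84 for C3-H6 at the transition state and a bond order of 0.11 for N6-H6. On the share of change of these two bonds: C3-H6 has made 88% of its change in bond order, and N6-H6 has made 89% of its change in bond order. For the carbon between the two nitrogens, the bond order of C1-N5 at the transition state, 0.40, is larger than that of N6-H6, 0.11, and the bond order of C1-N6 at the transition state, 0.32, is smaller than that of N5-O9, 0.55. On the shift of the carbon: C1-N6 has made 31% of its change in bond order at the transition state, and C1-N5 has made 62% of its change in bond order. For the bond from nitrogen to oxygen, N5-O9 has made 56% of its change in bond order. The carbonyl bond shows a bond order of 1.11 for C3-O9. Over all of them, the several forming and breaking bonds have made 65% of their change in bond order on average, and the calculation gives a synchronicity of 0.82 at the transition state.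

The question of height comes next, and its convention is this: energies are given in electronic energy at B3LYP-D3/TZVP in the gas phase, unless something else is named, and a barrier is counted from the separate reactants, each as the data set optimised it on its own. The energies are the RGD1 data set's own, at B3LYP-D3/TZVP; the set assigned the saddle point to this reaction with a trained classifier and reports no path followed from it at a DFT level; bond orders and charges are ours, at B3LYP-D3(BJ)/def2-SVP on the data set's geometries. The calculation gives a barrier of 94.1 kcal/mol in electronic energy at B3LYP-D3/TZVP in the gas phase (above the separate reactants, each as the data set optimised it on its own). Between the two sides it gives a reaction energy in electronic energy at B3LYP-D3/TZVP in the gas phase (between the molecules of the two sides, each as the data set optimised it on its own) that comes to 14.8 kcal/mol. For the back reaction it gives a reverse barrier of 79.3 kcal/mol in electronic energy at B3LYP-D3/TZVP in the gas phase (above the product as the data set optimised it on its own).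

The verdicts are taken item by item. On the height of the saddle point: the blind forecast of 78.0 kcal/mol for the barrier in electronic energy at B3LYP-D3/TZVP in the gas phase (above the separate reactants, each as the data set optimised it on its own) came out 16.1 kcal/mol too low. On the new bond from carbon to nitrogen: the blind forecast of 1.95 Å for C1-N6 at the transition state came out 0.19 Å too short. On the breaking bond to hydrogen: the forecast of 1.30 Å for N6-H6 came out 0.62 Å too short. On the position of the saddle point between the two sides: the blind forecast that the transition state would be central does not hold: the transition state is late.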